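In the reactant `C[C:4](O)([C:7](N)=O)/[C:5](N)=[N:3]/N` the carbon C4 is quaternary. It carries a methyl group, a hydroxyl group, the carboxamide carbon C7 and the carbon C5. C5 bears an amino group and is doubly bonded to the nitrogen N3, and N3 carries an amino group of its own. In the product `C/[C:4](O)=[C:5](/N)[N:3](N)[C:7](N)=O` the carboxamide group sits on N3, and C4 keeps only its methyl group, its hydroxyl group and C5. Reading one drawing against the other gives the changes: N3-C7 forms and C7-C4 breaks. C5-C4 rises to a double bond. N3-C5 drops to a single bond. The reacting atoms C4, C5, N3 and C7 make up a ring of four atoms at the transition state.

From the structures alone a forecaster reasoned as follows. The forecaster pictured the lone pair on N3 swinging across the ring toward the carbonyl carbon C7. It reasoned that a nitrogen lone pair attacking a carbonyl carbon should take the lead, so that C7-C4 would only start to stretch once N3 had come close. The cleavage was expected to finish beyond the saddle as the enol double bond appears, so the path should show an addition-like stage and then a fragmentation-like stage over one saddle. The forecaster judged the four-membered arrangement at a quaternary carbon to be costly, and it thought that an enol product would pull only moderately. The transition state was expected to be central between the two end geometries.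

Two conventions are needed for following the path: energies are given in electronic energy at B3LYP-D3(BJ)/def2-SVP in the gas phase, unless something else is named, and a barrier is counted from the minimum at the reactant end of the path, and bond orders are Wiberg bond orders in the IAO basis. The place to look on the reactant side is the gap between N3 and C7, set against the bond that still ties C7 to C4: at 25% of the stretch of the path in which the bonds change the electronic energy at B3LYP-D3(BJ)/def2-SVP in the gas phase is 37.0 kcal/mol above the minimum at the reactant end of the path, with N3-C7 at 1.79 Å (bond order 0.45), C7-C4 at 1.62 Å (0.81). What to watch next is the same pair of contacts at the top of the profile. There, at 52% of that stretch the energy is 50.7 kcal/mol, with N3-C7 at 1.49 Å (bond order 0.86), C7-C4 at 2.03 Å (0.39). This point is the saddle itself, and the climb to it is a barrier in electronic energy above the minimum at the reactant end of the path at B3LYP-D3(BJ)/def2-SVP in the gas phase that comes to 50.7 kcal/mol. A single-point energy on the same geometries yields a barrier in electronic energy above the minimum at the reactant end of the path at ωB97M-V/def2-TZVP//B3LYP-D3(BJ)/def2-SVP in the gas phase that comes to 53.6 kcal/mol. On the height, the blind forecast of 38.0 kcal/mol for the barrier in electronic energy above the minimum at the reactant end of the path at B3LYP-D3(BJ)/def2-SVP in the gas phase was 12.7 kcal/mol too low.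

Which of the two bonds at C7 moves when? N3-C7 is half changed at 31% of the stretch of the path in which the bonds change, whereas C7-C4 is half changed at 50% of that stretch. The blind forecast that N3-C7 would change before C7-C4 along the path holds: along the path C7-C4 lags behind N3-C7. As to the location of the saddle, the forecast that the transition state would be central does not hold: judged by how far the bond changes have come, the transition state is late. There remains the outline of the path as a whole: the forecast that the path would run in two stages does not hold: the path has a single stage.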